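Two bonds have to be made in `N#Cc1cccc([C:6]#[N+:2][O-:9])c1.C/[CH:4]=[CH:5]\C=O>>C[C@@H:4]1[C:6](c2cccc(C#N)c2)=[N:2][O:9][C@@H:5]1C=O`: C6-C4 and O9-C5. As drawn, from left to right, this step is a 1,3-dipolar cycloaddition of a nitrile oxide to an alkene. Partner A is `N#Cc1cccc([C:6]#[N+:2][O-:9])c1`, which bears N2, C6 and O9, and partner B is `C/[CH:4]=[CH:5]\C=O`, which bears C4 and C5. No bond is drawn as breaking outright. C4-C5 drops to a single bond. C6-N2 is drawn triple on the left and double on the right. The new ring of the product has five atoms: C4, C6, N2, O9 and C5.

The substituents sit directly on the reacting atoms. The methyl group stands on C4, the aldehyde group stands on C5, and C6 carries the benzene ring that also bears the cyano group. C6 meets C4, the carbon with the methyl group, and O9 meets C5, the carbon with the aldehyde group. Do the two new bonds arise along one path with a single saddle point, or does an intermediate lie between them? Which of them changes sooner? Where between the two sides does the transition state lie? The drawing alone leaves these questions open.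

Charges are IAO charges and bond orders are Wiberg bond orders in the IAO basis, at B3LYP-D3(BJ)/def2-SVP. The path has a single stage, and along the path C6-C4 changes before O9-C5. The optimised saddle point has C6-C4 at 2.15 Å and O9-C5 at 2.38 Å at the transition state. The product ring has a C6-C4 distance of 1.52 Å at the product end of the path and an O9-C5 distance of 1.44 Å.

How far has each new bond come? C6-C4 has made 34% of its change in bond order at the transition state, and O9-C5 has made 20% of its change in bond order. On average the two forming bonds stand at 27% of their change in bond order, and the saddle point is early. The transition state also has C6-N2 with a bond order of 2.02 at the transition state, C4-C5 with a bond order of 1.53 and N2-O9 with a bond order of 1.44. Does charge pass from one partner to the other at this point? The calculation places a net charge of 0.00 e on partner A at the transition state and a net charge of 0.00 e on partner B at the transition state.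

How high is the climb to this structure? Unless the sentence names something else, read every energy as electronic energy at ωB97M-V/def2-TZVP on geometries from B3LYP-D3(BJ)/def2-SVP in the gas phase and every barrier as measured from the separated molecules. The calculation gives a barrier of 12.4 kcal/mol above the separated molecules, in electronic energy at ωB97M-V/def2-TZVP//B3LYP-D3(BJ)/def2-SVP in the gas phase. What does it cost to bend each partner into its transition-state shape, and what does their interaction give back? The electronic distortion energy of partner A at B3LYP-D3(BJ)/def2-SVP in the gas phase, 18.3 kcal/mol, is larger than that of partner B, 5.4 kcal/mol. In the full balance, the 18.3 kcal/mol of electronic energy to distort partner A, the 5.4 kcal/mol of electronic energy to distort partner B and the electronic interaction energy of -16.1 kcal/mol between them add up to the barrier of 7.6 kcal/mol in electronic energy above the separated molecules at B3LYP-D3(BJ)/def2-SVP in the gas phase.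

Where does the step end, once the ring has closed? The step finishes with a reaction energy that comes to -47.5 kcal/mol between the separate, relaxed molecules of the two sides, in electronic energy at ωB97M-V/def2-TZVP//B3LYP-D3(BJ)/def2-SVP in the gas phase.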